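Here is the step on the board, with the bonds we have to track: `Fc1ccc(cc1)-c1cnc(c(/N=C/c2[c:8]c(N(C(=O)C3CC3)C[CH:3]=[CH2:9])ncc2)c1)N>>c1(F)ccc(-c2cc(c(N)nc2)/N=C/c2[c:8]3c(N(C(=O)C4CC4)C[CH:3][CH2:9]3)ncc2)cc1`. C9-C8 forms, and C9-C3 falls to a single bond; as drawn, nothing breaks. In kind, the step is a six-membered ring closure by an aryl radical onto an allyl group.

Let us walk round the reacting atoms. C8 is the radical carbon of the pyridine ring, and it has two ring neighbours: one carries the nitrogen of the cyclopropanecarbonyl amide, the other carries the imine carbon. C9 is the terminal methylene of the allyl group, and C3 is its inner carbon, bonded to the methylene on that same amide nitrogen. In the product, C3 carries the radical centre and C8 is a ring-fusion carbon. The fluorophenyl group, the amino group and the imine link are drawn alike on both sides.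

So we have some questions. How close are C9 and C8 at the saddle? How much has the double bond between C9 and C3 stretched there? How high does the barrier lie, and where does the step finish?

In the drawn allyl group we have C9-C3 at 1.32 Å at the path's reactant end. The calculation places C9-C8 at 2.32 Å at the saddle point, and beside it C9-C3 at 1.35 Å at the saddle point. The closed ring carries a C9-C8 separation of 1.51 Å at the path's end, with C9-C3 of length 1.49 Å at the path's product end.

Now the energies: gas-phase electronic energy is meant, counted from the starting minimum. A neural network potential named OrbMol v2 produced both energies and geometries. How high is the climb? The calculation finds a barrier of 4.6 kcal/mol. And the step as a whole? Here we have a -38.2 kcal/mol reaction energy, between the path's two minima. The path was followed from a single initial conformer. The potential was trained to match ωB97M-V in def2-TZVPD.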